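At the reactant end of the path, before any bond has started to change, the step stands as `C[Si](C)(C)[C:7]1=[CH:2][C:1](=O)[C:9]1(C)C>>C[Si](C)(C)[C:7](=[C:9](C)C)[CH:2]=[C:1]=O`. As drawn, from left to right, this step is an electrocyclic ring opening of a cyclobutenone to a vinylketene. The reactant, `C[Si](C)(C)[C:7]1=[CH:2][C:1](=O)[C:9]1(C)C`, holds a four-membered ring of carbon atoms. Going round it, C1 is the carbonyl carbon, joined to C2 and to C9; C2 carries one hydrogen and is joined to C7 by the double bond of the ring; C7 closes the ring through its single bond to C9. Three ring bonds are thus single, C1-C2, C1-C9 and C7-C9, and the fourth, C2-C7, is double. The groups on these atoms are easily listed. C7 bears a trimethylsilyl group, C9 bears two methyl groups, and C1 bears the carbonyl oxygen. C9 has four carbon neighbours: C1, C7 and the two methyl carbons. The trimethylsilyl group on C7 stands next to C9, the atom with the two methyl groups.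

The product, `C[Si](C)(C)[C:7](=[C:9](C)C)[CH:2]=[C:1]=O`, is an open chain built from the same atoms, and no ring remains in it. Reading along that chain, the two methyl groups stand on C9, C9 is joined to C7 by a double bond, C7 carries the trimethylsilyl group and is joined to C2 by a single bond, C2 still carries its hydrogen and is joined to C1 by a double bond, and C1 is joined to the oxygen by a double bond.

Setting the two drawings side by side gives the changes. C1-C9 breaks, and this opens the ring; no new bond forms between atoms that were apart. Three other changes are changes of bond order along the atoms of the former ring. C1-C2 rises to a double bond, C7-C9 rises to a double bond, and C2-C7 drops to a single bond. C1 then carries two double bonds, one to C2 and one to the oxygen. Each substituent stays on the atom that bore it in the reactant. The breaking bond therefore joins the carbonyl carbon C1 to C9, which bears the two methyl groups. A bond's progress is the share made of its change in Wiberg bond order from end to end of the path; the energies, electronic, in the gas phase, at B3LYP-D3(BJ)/def2-SVP, count from the minimum at the reactant end of the path. 29.5 kcal/mol is the barrier, +0.9 kcal/mol the reaction energy. At the saddle point C1-C9 measures 2.11 Å (bond order 0.40). The breaking bond has come 59% of its way at the saddle point; the 632 steps of its class computed alike show a median of 59%, eight of ten between 56% and 63%: this step lies inside that span. Of these steps the half with a reaction energy of -1.5 kcal/mol or under has its saddle points at a median of 58%, the other half at 60%: in this class the bonds have come less far at the saddle points of the steps with the lower reaction energies; this step is of the half with the higher reaction energies. Beside two other classes computed alike, from the most downhill on, each with its median reaction energy and the median of how far the bonds have come at its saddle points: 222 steps of the kind a diimide reduction of an alkene: -71.4 kcal/mol, 21%; 195 steps of the kind a rearrangement of an isocyanide to a nitrile: -19.3 kcal/mol, 61%; this step's own class, 632 steps: -1.5 kcal/mol, 59%. On a next step of this step's class allow for 4 points to either side of the class's median: eight of ten or more of its steps lie within that; less far the lower that next step's reaction energy.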